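Right, everyone, eyes on the board. We begin at the reactant end of the path, before any bond has started to change. Here is the whole reaction as drawn, with its reacting atoms labelled: `C[C:6](/[CH:3]=[C:8](/C(F)(F)F)[CH:9]=[CH2:1])=[C:5]=O>>C[C:6]1=[CH:3][C:8](C(F)(F)F)=[CH:9][CH2:1][C:5]1=O`. As drawn, from left to right, this step is a six-electron ring closure of a dienylketene to a cyclohexa-2,4-dienone.

What do you have in front of you at that end? An open chain, with no ring anywhere. At one end stands the ketene unit: C5 carries the oxygen and is doubly bonded to C6. C6 bears a methyl group and is joined by a single bond to C3, a carbon with one hydrogen. C3 is doubly bonded to C8. C8 bears the trifluoromethyl group and is joined by a single bond to C9, again a carbon with one hydrogen. C9 is doubly bonded to C1, and C1 is the methylene end of the chain.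

Where does the chain meet itself? At its two ends, the ketene carbon C5 and the methylene carbon C1. The new bond C5-C1 closes the ring, and it is the one bond that forms as drawn. Does any bond break as drawn? None does; the other changes are changes of bond order along the chain. Walk along it from C5. C5-C6 drops to a single bond. C6-C3 rises to a double bond. C3-C8 drops to a single bond. C8-C9 rises to a double bond. C9-C1 drops to a single bond. The double bond between C5 and its oxygen is drawn alike on both sides.

Now look at the other end of the path. The product has a ring of six carbon atoms, and one of them carries a ketone oxygen. What stands where in it? C5 is the ketone carbon, joined to C1 and C6. C1 is a ring methylene group, joined to C5 and C9. C6 still bears its methyl group, and C8 still bears the trifluoromethyl group.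

And what surrounds the new bond? C5 bears the oxygen and has C6, with its methyl group, as its neighbour. C1 bears two hydrogens and has C9, with its one hydrogen, as its neighbour. The trifluoromethyl group stands on neither C5 nor C1: C9 lies between C8 and C1.

At B3LYP-D3(BJ)/def2-SVP in the gas phase: electronic energies, counted from the minimum at the reactant end of the path; a bond's progress is the share made of its change in Wiberg bond order between the path's two ends. The step has a barrier of 6.5 kcal/mol and a reaction energy of -32.9 kcal/mol. The saddle point has C5-C1 at 2.23 Å (bond order 0.27). The forming bond has come 26% of its way at the saddle point; the 176 steps of its class computed alike show a median of 26%, eight of ten between 24% and 29%: this step lies inside that span. Up to a reaction energy of -29.4 kcal/mol, their median, these steps make up the more downhill half, with saddle points at a median of 25%; the other half at 28%: in this class the bonds have come less far at the saddle points of the more downhill steps; this step is of the more downhill half. Its class beside two others computed alike, in the order of their median reaction energies; each gives that median and the median of how far the bonds have come at the saddle points: a 1,3-dipolar cycloaddition of a nitrone to an alkyne, 258 steps: -43.2 kcal/mol, 31%; this step's class, 176 steps: -29.4 kcal/mol, 26%; a 1,2-shift of silicon from carbon to oxygen in an acylsilane, 56 steps: +31.7 kcal/mol, 53%. A next step of this step's class has 3 points to allow for around the class's median: eight of ten or more of its steps keep within that; less far the more downhill that next step is.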